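The ring in which the bonds change has six atoms at the saddle point of the reaction `C1[CH:6]=[CH:9][CH:8]=[CH:7]1.CC[C:1]#[C:3]C(C)=O>>CC[C:1]1=[C:3](C(C)=O)[C@@H:7]2C[C@H:6]1[CH:9]=[CH:8]2`.

Which atoms are they? C6, C9, C8 and C7 come from `[CH:9]1=[CH:6]C[CH:7]=[CH:8]1`, where an unlabelled methylene carbon links C6 and C7. C1 and C3 are the two alkyne carbons of `CC[C:1]#[C:3]C(C)=O`. C1 carries an ethyl group and C3 an acetyl group.

What must happen to these atoms on the way to `CC[C:1]1=[C:3](C(C)=O)[C@H:7]2[CH:8]=[CH:9][C@@H:6]1C2`? Two bonds form, C6-C1 and C7-C3. C9-C8 rises to a double bond, and C6-C9 and C8-C7 each drop to a single bond. C1-C3, a triple bond in the reactant, stands as a double bond in the product. As drawn, from left to right, this step is a Diels-Alder reaction with an alkyne as the dienophile. Turning an acyl group about its bond to the alkyne carbon can give more than one saddle point, and this record holds one, so its barrier is not shown to be the lowest; in a check of twelve reactions of ester and ketone alkynes (b3lyp-d3bj with def2-svp, three starts each, one group turned) two or three were found, the next about as high as the lowest on ten.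

Where do the structures come from? The saddle point and the minima on both sides were optimised at B3LYP-D3(BJ)/def2-SVP. Every other level met below is a single point on those structures. Two things are open. How far does the height of this one saddle point differ from level to level? And how far does the reaction energy differ? In the calculation, energies are given in electronic energy at B3LYP-D3(BJ)/def2-SVP in the gas phase and a barrier is counted from the separated molecules, unless something else is named.

What does the dispersion term do to the barrier at the geometry's own level? Here at B3LYP-D3(BJ)/def2-SVP, in electronic energy, the D3(BJ) dispersion term lowers the barrier, counted from the separated molecules, by 10.0 kcal/mol.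

And what does going to another level do to it? Four other levels remain, taken one name after another and, within a name, one basis set after another. To begin, in electronic energy in the gas phase, the change from B3LYP-D3(BJ)/def2-SVP to M06-2X/6-31G(d)//B3LYP-D3(BJ)/def2-SVP raises the barrier, counted from the separated molecules, by 2.5 kcal/mol. Next in line, in electronic energy in the gas phase, the change from B3LYP-D3(BJ)/def2-SVP to M06-2X/def2-TZVP//B3LYP-D3(BJ)/def2-SVP raises the barrier, counted from the separated molecules, by 5.7 kcal/mol. Then, in electronic energy in the gas phase, the change from B3LYP-D3(BJ)/def2-SVP to PBE0-D3(BJ)/def2-TZVP//B3LYP-D3(BJ)/def2-SVP moves the barrier, counted from the separated molecules, by 0.2 kcal/mol: the two values count as about the same. Lastly, in electronic energy in the gas phase, the change from B3LYP-D3(BJ)/def2-SVP to ωB97X-D/6-311+G(d,p)//B3LYP-D3(BJ)/def2-SVP raises the barrier, counted from the separated molecules, by 5.6 kcal/mol.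

How high is the barrier itself at each level? Here come the values, in the same order of levels, with the geometry's own level at the head. In the calculation, one set of structures, the saddle point and the minima on both sides as optimised at B3LYP-D3(BJ)/def2-SVP, gives a barrier in electronic energy above the separated molecules in the gas phase of 11.5 kcal/mol at B3LYP-D3(BJ)/def2-SVP, 21.5 kcal/mol at B3LYP/def2-SVP, 14.0 kcal/mol at M06-2X/6-31G(d), 17.2 kcal/mol at M06-2X/def2-TZVP, 11.3 kcal/mol at PBE0-D3(BJ)/def2-TZVP and 17.1 kcal/mol at ωB97X-D/6-311+G(d,p).

Now the reaction energies, from the relaxed reactants to the relaxed product, again level by level. The step has a reaction energy of -38.6 kcal/mol at B3LYP-D3(BJ)/def2-SVP in the gas phase, in electronic energy, between the separate, relaxed molecules of the two sides. Beside it stands a reaction energy of -28.2 kcal/mol at B3LYP/def2-SVP//B3LYP-D3(BJ)/def2-SVP in the gas phase, in electronic energy, between the separate, relaxed molecules of the two sides. Next comes a reaction energy of -41.0 kcal/mol at M06-2X/6-31G(d)//B3LYP-D3(BJ)/def2-SVP in the gas phase, in electronic energy, between the separate, relaxed molecules of the two sides, and then a reaction energy of -33.2 kcal/mol at M06-2X/def2-TZVP//B3LYP-D3(BJ)/def2-SVP in the gas phase, in electronic energy, between the separate, relaxed molecules of the two sides. The list goes on with a reaction energy of -41.3 kcal/mol at PBE0-D3(BJ)/def2-TZVP//B3LYP-D3(BJ)/def2-SVP in the gas phase, in electronic energy, between the separate, relaxed molecules of the two sides. It closes with a reaction energy of -38.4 kcal/mol at ωB97X-D/6-311+G(d,p)//B3LYP-D3(BJ)/def2-SVP in the gas phase, in electronic energy, between the separate, relaxed molecules of the two sides.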